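`CC(=O)[CH:3]=[N+:6]=[N-:5].COC(=O)C[C:8]#[CH:9]`

What does this step build from its two reactants, atom by atom? C3 of the diazo compound `CC(=O)[CH:3]=[N+:6]=[N-:5]` carries one hydrogen and an acetyl group, and it is doubly bonded to N6, the central nitrogen, with N5 at the end of the chain. In the alkyne `COC(=O)C[C:8]#[CH:9]`, C9 carries one hydrogen, and C8 carries a methylene group that links it to a methyl ester. The product is `COC(=O)C[C:8]1=[CH:9][N:5]=[N:6][C@H:3]1C(C)=O`. The step drawn here, read from left to right, is a 1,3-dipolar cycloaddition of a diazo compound to an alkyne. The diazo compound bears a positive formal charge on N6 and a negative one on N5, and the product bears no formal charge. On the product side there are two new bonds: C3-C8 forms and N5-C9 forms. No pair of atoms loses its bond altogether: C3-N6 drops to a single bond, and C8-C9, a triple bond on the left, is a double bond on the right. The product holds a ring of five atoms, running C3, C8, C9, N5, N6. In that ring C3 alone has four single bonds, to N6, C8, the acetyl carbon and hydrogen, and it is drawn as a stereocentre with one configuration. The geometries come from B3LYP-D3(BJ)/def2-SVP and stay the same at both levels; reaction energies are differences between the separate, relaxed molecules of the two sides; the comparison is of electronic energies in the gas phase. This step's reaction energy is -47.7 kcal/mol at M06-2X/def2-TZVP and -53.1 kcal/mol at ωB97M-V/def2-TZVP, a shift of -5.4 kcal/mol. For this class (479 counted steps), the shift has a median of -5.3 kcal/mol, eight of ten from -6.2 kcal/mol to -4.4 kcal/mol; this step is among those counted and lies inside that span. Given a further step of the class, the class's rule gives its reaction energy at ωB97M-V/def2-TZVP as the one at M06-2X/def2-TZVP less 5.3 kcal/mol, usually to within 0.9 kcal/mol, that span's farthest reach from its median; the margin tells how well the one level can stand in for the other in this class, not how accurate either is. Worked on this step, -47.7 kcal/mol less 5.3 kcal/mol makes -53.0 kcal/mol, where ωB97M-V/def2-TZVP gives -53.1 kcal/mol; 0.1 kcal/mol apart, inside the margin.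

How often such an estimate holds was counted on some computed cases of the class; for further cases it may hold less often.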